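`C[C:7]#[N+:6][C-:2](c1cccc([N+](=O)[O-])c1)[CH:1]=[CH2:3]`

Which bonds have to be made and broken among C7, N6, C2, C1 and C3 can be read from the reaction as drawn: `C[C:7]#[N+:6][C-:2](c1cccc([N+](=O)[O-])c1)[CH:1]=[CH2:3]>>C[C:7]1=[N:6][C:2](c2cccc([N+](=O)[O-])c2)=[CH:1][CH2:3]1`. As drawn, from left to right, this step is a 1,5-electrocyclisation of a C-vinyl nitrile ylide.

The reactant is an open chain of five reacting atoms. At one end stands C7, which carries a methyl group and is joined by a triple bond to N6. N6 bears a formal positive charge and is singly bonded to C2, which bears a formal negative charge. C2 carries two substituents besides N6: a phenyl ring with a nitro group meta to the point of attachment, and the vinyl group, in which C1 holds one hydrogen and is doubly bonded to C3, a methylene end with two hydrogens. C3 and C7 are the two ends of the reacting chain, and in the reactant they share no bond.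

C7-C3 forms. It is the one new bond of the step, and no bond breaks as drawn. The other changes are changes of bond order along the chain. C2-C1, a single bond in the reactant, rises to a double bond. C1-C3 drops to a single bond. C7-N6 goes from a triple bond to a double bond. The methyl group and the nitrophenyl ring are drawn unchanged.

What is new in the product is a five-membered ring of C7, N6, C2, C1 and C3, with a double bond at C7-N6 and another at C2-C1. The formal charges on N6 and C2 are gone, and C3 is now a ring methylene.

Barriers from the reactant at its lowest located minimum, in electronic energy, in the gas phase, on geometries optimised at B3LYP-D3(BJ)/def2-SVP. This step's barrier is 11.7 kcal/mol at B3LYP-D3(BJ)/def2-SVP and 8.9 kcal/mol at ωB97M-V/def2-TZVP: it moves by -2.8 kcal/mol. Eight of ten of the 66 steps of its class computed alike show a move between -3.4 kcal/mol and -2.2 kcal/mol, with a median of -2.7 kcal/mol: this step lies inside that span. A next step of this class computed alike: its barrier at B3LYP-D3(BJ)/def2-SVP plus the class's median, give or take 0.7 kcal/mol, is what to expect at ωB97M-V/def2-TZVP: it held in eight of ten or more of these steps. On this step itself 11.7 kcal/mol with the median added gives 9.0 kcal/mol, 0.1 kcal/mol from the 8.9 kcal/mol at ωB97M-V/def2-TZVP: within that allowance; without the median added the miss is 2.8 kcal/mol; this step is itself among the 66 steps counted.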